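Notes to self, going from the drawing. The step as drawn: `C[C:10]#[N+:6][CH-:5]/[C:9](C)=[C:2](/c1cccc(C#N)c1)[CH3:3]>>C/[CH:10]=[N:6]/[CH:5]=[C:9](/C)[C:2](c1cccc(C#N)c1)=[CH2:3]`

C10 is the nitrile carbon and carries a methyl group; it is triple-bonded to N6, which has the formal plus charge. N6 is bonded to C5, a carbon with one hydrogen and the formal minus charge. C5 is joined to C9, which carries a second methyl group and is double-bonded to C2. C2 carries a phenyl ring with a cyano group at the meta position, and also C3, a third methyl group, which holds H3.

The step drawn here, read from left to right, is a [1,6] shift of hydrogen from a methyl group, cis to the dipole on the far carbon of the vinyl group, to the nitrile carbon of a C-vinyl nitrile ylide, giving a 2-azatriene.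

The chain from C3 to C10 runs through C2, C9, C5 and N6, six atoms counting both ends. One bond forms, H3-C10, and one breaks, H3-C3. In the drawn product C3 is a methylene end: C3-C2 rises to a double bond, C9-C5 rises to a double bond and C2-C9 drops to a single bond. C10 carries the former H3 and its methyl group there and is double-bonded to N6. The formal charges on N6 and C5 are gone from the drawing of the product. The ring with its cyano group is drawn alike on both sides. H3 is the one atom that moves to a new partner; every other group stays on the carbon that carries it as drawn.

Now the path, from the reactant end to the product end. From here on, the setting, unless another is named: electronic energy, B3LYP-D3(BJ)/def2-SVP, the gas phase, with a barrier measured from the minimum at the reactant end of the path. Also, bond orders are Wiberg bond orders in the IAO basis and charges are IAO charges.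

For H3 with its neighbours C3 and C10, the point at 25% of the stretch of the path in which the bonds change has an electronic energy at B3LYP-D3(BJ)/def2-SVP in the gas phase of 5.8 kcal/mol above the minimum at the reactant end of the path, with 1.85 Å for H3-C10 (bond order 0.10), 1.13 Å for H3-C3 (0.84).

Where does the transition state lie? The transition state lies at 55% of the stretch of the path in which the bonds change. And by bond order? At the transition state the two forming and breaking bonds stand, on average, at 41% of their change in bond order; under 40% counts as early and over 60% as late, so it is central; the per cent of the stretch measures something else, the place on the way.

How high is the barrier? The calculation gives a barrier of 9.2 kcal/mol above the minimum at the reactant end of the path, in electronic energy at B3LYP-D3(BJ)/def2-SVP in the gas phase. It also gives a barrier of 12.5 kcal/mol above the minimum at the reactant end of the path, in electronic energy at ωB97M-V/def2-TZVP//B3LYP-D3(BJ)/def2-SVP in the gas phase.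

Now H3, C3 and C10 once more: the point at 98% of the stretch of the path in which the bonds change has an electronic energy at B3LYP-D3(BJ)/def2-SVP in the gas phase of 6.4 kcal/mol below the minimum at the reactant end of the path, with 1.11 Å for H3-C10 (bond order 0.87), 2.02 Å for H3-C3 (0.04).

At 98% of that stretch the path is not yet at its end: the energy there lies 13.7 kcal/mol above the minimum at the product end of the path. In the calculation the step has a -20.1 kcal/mol reaction energy between the minima at the two ends of the path, in electronic energy at B3LYP-D3(BJ)/def2-SVP in the gas phase.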